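`COc1ccc(/[CH:4]=[CH:6]/[CH2:1][B:7](F)F)cc1`

A: One bond has to be made, B7-C4, and one has to be broken, B7-C1: `COc1ccc(/[CH:4]=[CH:6]/[CH2:1][B:7](F)F)cc1>>COc1ccc([C@H:4]([CH:6]=[CH2:1])[B:7](F)F)cc1`.

B: Read the structures for me, atom by atom.

A: In the reactant, B7 carries two fluorines and is bonded to the methylene carbon C1. C1 is joined to C6, and C6 is joined by a double bond to C4, which bears the ring with the methoxy group opposite it. In the product, B7 is bonded to C4, and C1 is a methylene end joined to C6 by a double bond. The two fluorines stay on B7 and the methoxy group stays on the ring in both structures. C4 keeps its hydrogen and is drawn as a stereocentre in the product.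

B: So boron travels from one end of the three-carbon chain to the other.

A: Yes. In the same step, C6-C4 drops to a single bond and C1-C6 rises to a double bond.

A: As drawn, from left to right, this step is a 1,3-borotropic shift of an allylboron compound.

B: Then two things are open: how high the path climbs, and where along it the transition state lies.

A: For the numbers, what follows is electronic energy at B3LYP-D3(BJ)/def2-SVP in the gas phase wherever nothing else is named, with each barrier counted from the minimum at the reactant end of the path. Bond orders are Wiberg bond orders in the IAO basis. Watch B7, C4 and C1. For B7-C4 and B7-C1, 1% into the stretch of the path in which the bonds change, the electronic energy at B3LYP-D3(BJ)/def2-SVP in the gas phase stands at 12.4 kcal/mol above the minimum at the reactant end of the path; B7-C4 is 2.50 Å long (bond order 0.10), B7-C1 is 1.57 Å long (0.93).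

B: Where does the transition state lie?

A: The transition state lies at 55% of the stretch of the path in which the bonds change.

B: What do B7-C4 and B7-C1 look like at that point?

A: 55% into the stretch of the path in which the bonds change, the electronic energy at B3LYP-D3(BJ)/def2-SVP in the gas phase stands at 33.0 kcal/mol above the minimum at the reactant end of the path; B7-C4 is 1.80 Å long (bond order 0.54), B7-C1 is 1.88 Å long (0.49).

B: How high is the barrier?

A: The calculation gives a barrier in electronic energy above the minimum at the reactant end of the path at B3LYP-D3(BJ)/def2-SVP in the gas phase that comes to 33.0 kcal/mol. Beside it stands a barrier in electronic energy above the minimum at the reactant end of the path at ωB97M-V/def2-TZVP//B3LYP-D3(BJ)/def2-SVP in the gas phase that comes to 31.6 kcal/mol.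

B: How far have the two bonds changed at the transition state, judged by their orders?

A: The two forming and breaking bonds have made 53% of their change in bond order at the transition state, on average: by that measure (under 40% early, over 60% late) it is central; where it lies on the way, in per cent of the stretch, is another measure. Along the path the bonds change in one stage.

B: What do B7-C4 and B7-C1 look like near the close of the stretch?

A: 99% into the stretch of the path in which the bonds change, the electronic energy at B3LYP-D3(BJ)/def2-SVP in the gas phase stands at 15.0 kcal/mol above the minimum at the reactant end of the path; B7-C4 is 1.57 Å long (bond order 0.90), B7-C1 is 2.53 Å long (0.09). The point at 99% of that stretch is not the path's end: its energy stands 8.4 kcal/mol above the minimum at the product end of the path. The calculation finds a reaction energy in electronic energy between the minima at the two ends of the path at B3LYP-D3(BJ)/def2-SVP in the gas phase that comes to 6.6 kcal/mol.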